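On seeing `c1(CCCC)n(Cc2ccc(N)cc2)c([c:3](n1)[Cl:7])CC(=O)OC.c1cc[c:9]([O-:2])cc1>>c1cc(ccc1N)Cn1c(CCCC)n[c:3]([O:2][c:9]2ccccc2)c1CC(=O)OC.[Cl-:7]`, the forecaster thought the ring at C3 a poor partner.

In kind, the step is an attack of an anion at a halogen-bearing aromatic carbon.

Read off the drawing, C3-O2 forms and C3-Cl7 breaks. The central ring of the substrate has five atoms, two of them nitrogen. It bears a butyl group, an aminobenzyl group and a methylene that carries the ester group. The phenoxide brings O2, bonded to C9 and bearing the negative charge.

The forecaster reasoned that the ring was electron rich. It reasoned that the nitrogen carrying the benzyl group donated into the ring. Only the nitrogen next to C3 was thought to offer help. The forecaster argued that the methylene insulated the ester group from the ring and left only a weak inductive pull. The butyl and aminobenzyl groups should do little. The forecaster concluded that the ring needed a strong push from the nucleophile.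

What lengths would that give at the transition state? C3-Cl7 should be clearly stretched from its length in the reactant. C3-O2 should be substantial there, though longer than in the product.

How high should the climb be? The forecaster pictured hydrogen-type contacts from the phenoxide to the methylene hydrogens, the amino group or the benzylic hydrogens. It expected these contacts to be partly given up on reaching C3. It also expected a cost in entropy from tightening the pair, and both costs should raise the barrier.

Now the calculation. Behind both geometries and energies stands OrbMol v2, a neural network potential. The zero is the complex of both partners, with gas-phase free energy (low modes after Grimme, 298 K, 1 atm).

How high is the step? The climb comes out as a barrier of 43.3 kcal/mol. The blind forecast of 32.0 kcal/mol for the barrier lay 11.3 kcal/mol too low. The step as a whole carries a reaction energy of -10.1 kcal/mol, between the path's two minima, with the products still together as one complex. Only one starting conformer and arrangement of the partners was followed.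

What does the saddle point look like? Bond orders (Wiberg) and charges were computed with GFN2-xTB. For the two partners, the phenoxide has given up electron density at the saddle point, and the substrate has taken up electron density at the transition state. The bond orders there show C3-O2 with a bond order of 0.52 at the saddle point, C3-Cl7 with a bond order of 0.76 and C9-O2 with a bond order of 1.24.

Now the bond to chlorine. Here the calculation returns C3-Cl7 measuring 1.73 Å at the path's start, and next comes C3-Cl7 measuring 1.88 Å at the saddle. The forecast of 2.22 Å for C3-Cl7 ended up 0.34 Å too long.

Then the bond to oxygen. The new bond appears with C3-O2 at 1.37 Å at the product end, beside C3-O2 at 1.76 Å in the transition state. The guess of 1.80 Å for C3-O2 turned out 0.04 Å too long. The potential was fitted to ωB97M-V with def2-TZVPD. To match DFT on like steps, the energy of the saddle point was lowered by three tenths of a kcal/mol.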